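`C/[CH:4]=[S+:3]/[O-:8].CO[CH:1]=[CH2:6]`

Two new bonds have to be made, C4-C6 and O8-C1, and two drawn double bonds are involved as well: C4-S3 drops to a single bond, and C6-C1 drops to a single bond. The atoms come from two molecules. In `C/[CH:4]=[S+:3]/[O-:8]`, C4 carries a methyl group, a hydrogen and the double bond to S3, while S3 has a formal positive charge and is joined to O8, which has a formal negative charge. In the methyl vinyl ether `CO[CH:1]=[CH2:6]`, C1 carries the methoxy group and the double bond to the methylene end, C6.

The drawn product is `CO[C@@H:1]1[O:8][S:3][C@@H:4](C)[CH2:6]1`. It has a ring of five atoms, running C1, O8, S3, C4, C6 and back to C1. The methoxy group stays on C1, the methyl group stays on C4, and C6 is now the methylene group between them. The formal charges on S3 and O8 are gone from the drawing. What the drawings leave open is how the path runs between these two ends.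

Numbers are needed from here on. For the energies, unless something else is named, an energy here is an electronic energy at B3LYP-D3(BJ)/def2-SVP in the gas phase, and a barrier is counted from the complex of the two partners. For the bonds, the bond orders are of Wiberg's kind, in the IAO basis and the charges are IAO charges.

Where do the atoms of the two new bonds stand near the reactant end of the path? The distances C4-C6 and O8-C1 are the ones to look at. At 2% of the stretch of the path in which the bonds change the electronic energy at B3LYP-D3(BJ)/def2-SVP in the gas phase is 6.1 kcal/mol above the complex of the two partners, with C4-C6 at 2.66 Å (bond order 0.07), O8-C1 at 2.70 Å (0.05).

Where on the path does the transition state lie? The transition state comes at 34% of the stretch of the path in which the bonds change, and judged by how far the bond changes have come, the transition state is early. The reacting atoms there form a ring of five atoms, and this transition state is the exo one.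

How high is that saddle point? The climb to it comes out as a barrier in electronic energy above the complex of the two partners at B3LYP-D3(BJ)/def2-SVP in the gas phase that comes to 12.3 kcal/mol. Right beside it stands a barrier in electronic energy above the complex of the two partners at ωB97M-V/def2-TZVP//B3LYP-D3(BJ)/def2-SVP in the gas phase that comes to 19.2 kcal/mol.

Which of the two new bonds has come further at the saddle point? At the transition state, C4-C6 is further along than O8-C1.

Now the view moves to the product side of the saddle point, and the same two distances with their bond orders are the things to look at. At 52% of the stretch of the path in which the bonds change the electronic energy at B3LYP-D3(BJ)/def2-SVP in the gas phase is 6.6 kcal/mol above the complex of the two partners, with C4-C6 at 1.84 Å (bond order 0.74), O8-C1 at 2.28 Å (0.37).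

How many stages does the path have between the two ends? In the calculation, along the path the bonds change in one stage.

That leaves one question: do the two new bonds change together, or one after the other? Each of them has its own mark on the path, and those two marks are what to compare. C4-C6 is half changed at 39% of the stretch of the path in which the bonds change, and O8-C1 is half changed at 63% of that stretch. As for the sequence, along the path C4-C6 changes before O8-C1.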